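What can be read before any number is trusted? The drawing: `O=[C:5]1[CH2:4][C:8](C2CCCC2)=[CH:7][CH2:6][O:3]1>>O=[C:5]=[O:3].C1CCC([C:8](=[CH2:4])[CH:7]=[CH2:6])C1`. On the left stands a six-membered ring. C5 carries the carbonyl oxygen and sits between the ring oxygen O3 and the methylene C4. C4 is bonded to C8, which bears the cyclopentyl group and a double bond to C7, and the methylene C6 links C7 to O3.

As drawn, from left to right, this step is a retro-hetero-Diels-Alder loss of carbon dioxide from a 3,6-dihydro-2-pyranone to a diene.

What has to change? C4-C5 and C6-O3 break. C4-C8 rises to a double bond, C7-C6 rises to a double bond, O3-C5 rises to a double bond, and C8-C7 drops to a single bond.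

What would one have said from the structures alone? The forecaster judged that both breaking bonds were comparatively weak and already polarized. The forecaster reasoned that the forming carbon dioxide should be a very stable fragment. The forecaster assumed that the cyclopentyl group would do little to the barrier. For the reaction energy, the forecaster reasoned that carbon dioxide and a conjugated diene were stable products. The forecaster concluded that the step should be clearly downhill.

Before a height can mean anything, its terms must be fixed: barriers are counted from the reactant at its lowest located minimum; unless something else is named they are given in electronic energy, in the gas phase, at ωB97M-V/def2-TZVP//B3LYP-D3(BJ)/def2-SVP. For the saddle point of this step the calculation finds a barrier in electronic energy above the reactant at its lowest located minimum at ωB97M-V/def2-TZVP//B3LYP-D3(BJ)/def2-SVP in the gas phase that comes to 43.2 kcal/mol. The blind forecast of 40.0 kcal/mol for the barrier in electronic energy above the reactant at its lowest located minimum at ωB97M-V/def2-TZVP//B3LYP-D3(BJ)/def2-SVP in the gas phase lies 3.2 kcal/mol under the calculated value. The products answer the next question, with a reaction energy in electronic energy between the separate, relaxed molecules of the two sides at ωB97M-V/def2-TZVP//B3LYP-D3(BJ)/def2-SVP in the gas phase that comes to 3.8 kcal/mol. As for the balance between the two sides, the blind forecast of -15.0 kcal/mol for the reaction energy in electronic energy between the separate, relaxed molecules of the two sides at ωB97M-V/def2-TZVP//B3LYP-D3(BJ)/def2-SVP in the gas phase lies 18.8 kcal/mol under the calculated value.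

Is the bare electronic figure the one to quote? A sceptic asks first about the vibrations, and they bring a barrier in electronic energy with zero-point energy above the reactant at its lowest located minimum at ωB97M-V/def2-TZVP//B3LYP-D3(BJ)/def2-SVP in the gas phase that comes to 40.9 kcal/mol. The enthalpy of activation is the difference in enthalpy between the saddle point and the reactant, the electronic energy taken with its zero-point and thermal terms. For this step it appears as a barrier in enthalpy above the reactant at its lowest located minimum at ωB97M-V/def2-TZVP//B3LYP-D3(BJ)/def2-SVP in the gas phase that comes to 40.9 kcal/mol. The next kind of energy to ask about comes as a barrier in free energy (harmonic, 1 atm) above the reactant at its lowest located minimum at ωB97M-V/def2-TZVP//B3LYP-D3(BJ)/def2-SVP in the gas phase that comes to 41.5 kcal/mol. What of the treatment of the low modes? That choice gives a barrier in free energy (low modes after Grimme, 1 atm) above the reactant at its lowest located minimum at ωB97M-V/def2-TZVP//B3LYP-D3(BJ)/def2-SVP in the gas phase that comes to 41.2 kcal/mol. The remaining choice is the standard state, which leaves a barrier in free energy (harmonic, 1 M) above the reactant at its lowest located minimum at ωB97M-V/def2-TZVP//B3LYP-D3(BJ)/def2-SVP in the gas phase that comes to 41.5 kcal/mol and a barrier in free energy (low modes after Grimme, 1 M) above the reactant at its lowest located minimum at ωB97M-V/def2-TZVP//B3LYP-D3(BJ)/def2-SVP in the gas phase that comes to 41.2 kcal/mol.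

One question remains: what happens when the geometries stay and the method is exchanged? On the geometries optimised at B3LYP-D3(BJ)/def2-SVP, the saddle point's and those of the minima on both sides, the barrier in electronic energy above the reactant at its lowest located minimum in the gas phase comes to 37.9 kcal/mol at B3LYP-D3(BJ)/def2-SVP, 43.7 kcal/mol at M06-2X/6-311+G(d,p), 44.7 kcal/mol at M06-2X/def2-TZVP, 41.2 kcal/mol at ωB97X-D/6-311+G(d,p) and 43.2 kcal/mol at ωB97M-V/def2-TZVP. Three shifts remain to be stated. In the first comparison, going from B3LYP-D3(BJ)/def2-SVP to M06-2X/6-311+G(d,p)//B3LYP-D3(BJ)/def2-SVP, in electronic energy in the gas phase, raises the barrier, counted from the reactant at its lowest located minimum, by 5.8 kcal/mol. With the other basis set, going from B3LYP-D3(BJ)/def2-SVP to M06-2X/def2-TZVP//B3LYP-D3(BJ)/def2-SVP, in electronic energy in the gas phase, raises the barrier, counted from the reactant at its lowest located minimum, by 6.8 kcal/mol. For the remaining comparison, going from B3LYP-D3(BJ)/def2-SVP to ωB97X-D/6-311+G(d,p)//B3LYP-D3(BJ)/def2-SVP, in electronic energy in the gas phase, raises the barrier, counted from the reactant at its lowest located minimum, by 3.2 kcal/mol.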